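Let us walk through a hydrogen shift today, and you begin, as always, with the drawing. The reactant is `NC(=C=O)[C:7](=[N+:9]=[CH-:1])[CH3:4]`. Look at what sits on C7. It carries three things: the methyl group whose carbon is C4, the nitrogen N9, and a carbon that bears an amino group and a ketene unit. N9 is drawn with a positive formal charge and with double bonds to both of its neighbours, C7 and C1. The terminal carbon C1 is drawn with a negative formal charge and holds one hydrogen of its own. The amino group and the ketene unit appear unchanged on both sides of the arrow, so you can leave them as spectators in the drawing.

Now the product, `NC(=C=O)[C:7]([N:9]=[CH2:1])=[CH2:4]`. What has moved? One hydrogen, H4. The bond C4-H4 breaks and the bond C1-H4 forms. The carbon C4 ends as a methylene end, and C7-C4 rises to a double bond. On the other side of C7, the bond C7-N9 drops to a single bond. Both formal charges are gone in the product as drawn.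

Which atoms take part at the saddle point? Count them round: C1, N9, C7, C4 and H4. The reacting atoms form a ring of five atoms at the transition state.

That leaves you with questions which the drawing does not settle. How high is the climb? Where on the path does the transition state lie? And how does the hydrogen stand between its two carbons at different places on the way?

Two conventions come in here: the bond orders are of Wiberg's kind, in the IAO basis, and energies are given in electronic energy at B3LYP-D3(BJ)/def2-SVP in the gas phase, unless something else is named, and a barrier is counted from the minimum at the reactant end of the path.

Start near the reactant end and look at H4 and its distance to each carbon: at 3% of the stretch of the path in which the bonds change the electronic energy at B3LYP-D3(BJ)/def2-SVP in the gas phase is 15.9 kcal/mol above the minimum at the reactant end of the path, with C1-H4 at 2.29 Å (bond order 0.05), C4-H4 at 1.11 Å (0.91).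

Where is the top? In the calculation, the transition state comes at 62% of the stretch of the path in which the bonds change. As for its character, judged by how far the bond changes have come, the transition state is central.

Do the changes come in separate episodes? The computed path says that along the path the bonds change in one stage. For each of the two bonds to hydrogen you can also ask where its change reaches the midpoint. The answers are that C4-H4 reaches half of its change at 65% of the stretch of the path in which the bonds change, and that C1-H4 reaches half of its change at 66% of that stretch.

How high is the top, then? The path itself has a 29.7 kcal/mol barrier in electronic energy above the minimum at the reactant end of the path at B3LYP-D3(BJ)/def2-SVP in the gas phase. A single-point energy on the same geometries yields a 27.9 kcal/mol barrier in electronic energy above the minimum at the reactant end of the path at ωB97M-V/def2-TZVP//B3LYP-D3(BJ)/def2-SVP in the gas phase.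

Finally, go past the top and look once again at the same two distances around H4: at 78% of the stretch of the path in which the bonds change the electronic energy at B3LYP-D3(BJ)/def2-SVP in the gas phase is 21.0 kcal/mol above the minimum at the reactant end of the path, with C1-H4 at 1.32 Å (bond order 0.69), C4-H4 at 1.60 Å (0.24).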